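`O=C(C(F)(F)F)/[C:8](=[CH:9]\COC[CH:5]=[CH2:1])[CH:3]=[CH2:6]`

Notes to self on one step, starting from the drawing. C8 carries the trifluoroacetyl group and a vinyl arm made of C3 and C6. C9, double-bonded to C8, carries a methylene that runs through an ether oxygen and a second methylene to C5, the inner carbon of a terminal alkene whose outer carbon is C1. The step as drawn: `O=C(C(F)(F)F)/[C:8](=[CH:9]\COC[CH:5]=[CH2:1])[CH:3]=[CH2:6]>>O=C(C(F)(F)F)[C:8]1=[CH:3][CH2:6][CH2:1][C@H:5]2COC[C@H:9]21`.

As drawn, from left to right, this step is an intramolecular Diels-Alder reaction.

Two new bonds form, C9-C5 and C6-C1. In the drawing, C5-C1, C3-C6 and C9-C8 each drop to a single bond, and C8-C3 rises to a double bond. The trifluoroacetyl group stays on C8. The product as drawn has a six-membered carbocycle fused to a five-membered ring that holds the ether oxygen.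

The forecaster reasoned that the trifluoroacetyl group would pull electron density from the diene unit and lower its frontier orbital. It reasoned that the unactivated alkene would keep the barrier from being very low, and that the tether would help by preorganizing the partners. The forecaster thought the short tether would hold C5 close to C9. It expected C9-C5 to change before C6-C1, with C6-C1 catching up beyond the saddle point. The forecaster judged that the whole step would run in one stage. It also expected a central transition state, with the forming lengths intermediate between reactant and product.

Now the path. What follows is electronic energy at B3LYP-D3(BJ)/def2-SVP in the gas phase, with each barrier counted from the minimum at the reactant end of the path, wherever nothing else is named. The charges are IAO charges and the bond orders are of Wiberg's kind, in the IAO basis.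

The bonds to watch are C9-C5 and C6-C1. At 24% of the stretch of the path in which the bonds change, the electronic energy at B3LYP-D3(BJ)/def2-SVP in the gas phase is 12.0 kcal/mol above the minimum at the reactant end of the path, with C9-C5 at 2.45 Å (bond order 0.13), C6-C1 at 2.60 Å (0.12).

Where does the transition state lie? The transition state is reached at 46% of the stretch of the path in which the bonds change. The blind forecast that the transition state would be central does not hold: at the transition state the two forming bonds stand, on average, at 32% of their change in bond order; under 40% counts as early and over 60% as late, so it is early; the per cent of the stretch measures something else, the place on the way.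

How high is the saddle point? The calculation gives a barrier of 20.5 kcal/mol in electronic energy above the minimum at the reactant end of the path at ωB97M-V/def2-TZVP//B3LYP-D3(BJ)/def2-SVP in the gas phase, next to a barrier of 15.2 kcal/mol in electronic energy above the minimum at the reactant end of the path at B3LYP-D3(BJ)/def2-SVP in the gas phase. The blind forecast of 24.0 kcal/mol for the barrier in electronic energy above the minimum at the reactant end of the path at B3LYP-D3(BJ)/def2-SVP in the gas phase was 8.8 kcal/mol too high.

Do C9-C5 and C6-C1 change together or one after the other? C9-C5 has made half of its change by 56% of the stretch of the path in which the bonds change, and C6-C1 has made half of its change by 58% of that stretch. The blind forecast that C9-C5 would change before C6-C1 along the path stays open: the calculation does not settle it. On the shape of the path, the forecast that the path would run in one stage holds: along the path the bonds change in one stage.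

Next stop on the path, with the same two bonds, C9-C5 and C6-C1. At 96% of the stretch of the path in which the bonds change, the electronic energy at B3LYP-D3(BJ)/def2-SVP in the gas phase is 25.7 kcal/mol below the minimum at the reactant end of the path, with C9-C5 at 1.68 Å (bond order 0.91), C6-C1 at 1.73 Å (0.93). From the point at 96% of that stretch the energy has 14.2 kcal/mol yet to fall to the minimum at the product end of the path. The step comes out with a -39.9 kcal/mol reaction energy in electronic energy between the minima at the two ends of the path at B3LYP-D3(BJ)/def2-SVP in the gas phase.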